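Which bonds change in this step, and what can I take from its barrier to a further step of its kind?

Start with the groups on the reacting atoms, as the drawing gives them: `CC(C)[C@:5]1([Se@:9](C)=[O:8])CCC[CH2:6]1>>CC(C)[C:5]1=[CH:6]CCC1.C[Se:9][OH:8]`. As drawn, from left to right, this step is a selenoxide syn elimination. The reactant is built on a cyclopentane ring. C5, a ring carbon, bears an isopropyl group and the selenium atom Se9, and Se9 carries a methyl group and O8, drawn with a double bond. C6, the ring neighbour of C5, is a methylene carbon, and H6 is one of its two hydrogens. Se9 is drawn as a stereocentre. H6-C6 breaks and H6-O8 forms: H6 passes from C6 to O8. C5-Se9 breaks, which parts the selenium from the ring. C6-C5 rises to a double bond. The bond between selenium and oxygen is drawn single on the product side. One product is the cyclopentene `CC(C)[C:5]1=[CH:6]CCC1`, with the isopropyl group on its alkene carbon C5. The other is `C[Se:9][OH:8]`, in which selenium holds the methyl group and a hydroxyl group made of O8 and the former H6.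

Nothing was optimised in a solvent model: the gas-phase geometries are kept, and the energy in such a model is computed on them as they are; one level serves throughout, B3LYP-D3(BJ)/def2-SVP, and the energies are electronic; each barrier stands above the reactant at its lowest located minimum. This step has a barrier of 15.4 kcal/mol in the gas phase and one of 17.5 kcal/mol in a conductor-like polarizable continuum model of acetonitrile: the change of medium shifts the barrier by +2.1 kcal/mol. Among the steps counted for the class, 134 in all, the barrier shifts by a median of +2.1 kcal/mol, in eight of ten steps by +0.8 kcal/mol to +3.0 kcal/mol; this step is one of the counted; it lies within that span. Turning to a further step of this class, add 2.1 kcal/mol to its barrier in the gas phase to estimate the one in the conductor-like model of acetonitrile, in most cases within 1.3 kcal/mol, the span's greatest distance from the median; the margin speaks of the shift alone and leaves open whether the continuum model is right; at 1.3 kcal/mol the margin is over half of the median's 2.1 kcal/mol: the rule says which way the barrier shifts rather than how far. Put to this step, the rule gives 15.4 kcal/mol plus 2.1 kcal/mol, or 17.5 kcal/mol: to the tenth the barrier computed in the conductor-like model of acetonitrile; without the 2.1 kcal/mol of the rule the gap is 2.1 kcal/mol.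

How often such an estimate holds was counted on some computed cases of the class; for further cases it may hold less often.

B3LYP-D3(BJ)/def2-SVP puts this step's gas-phase barrier too low: on the same geometries ωB97M-V/def2-TZVP gives 23.9 kcal/mol.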